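A: In `C[SiH:8](C)[O:2]/[CH:7]=[CH:3]\[CH:6]=[N:1]\C1CCC1>>C[SiH:8](C)[N:1](C1CCC1)/[CH:6]=[CH:3]\[CH:7]=[O:2]` the bond N1-Si8 forms and O2-Si8 breaks.

B: Is that the whole change at silicon?

A: Yes. Si8 keeps its two methyl groups and its hydrogen in both structures, and its fourth partner changes from O2 to N1.

B: And the atoms between those two ends?

A: The chain runs O2, C7, C3, C6, N1. In the reactant it has a double bond between C7 and C3, a single bond between C3 and C6, and a double bond between C6 and N1. In the product C6-C3 rises to a double bond and C7-O2 rises to a double bond. N1-C6 drops to a single bond and C3-C7 drops to a single bond.

B: So what do the two ends of the chain become?

A: O2 ends as a carbonyl oxygen on C7, and C7 still carries its hydrogen. N1 ends with three single bonds: to Si8, to C6 and to the ring.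

B: What about that ring?

A: It is a ring of four carbons, attached to N1 in both structures, and none of its bonds is among those that change.

B: How are the double bonds drawn?

A: In the reactant O2 and C6 stand on the same side of the double bond between C7 and C3, and the ring stands opposite C3 across the double bond between C6 and N1. In the product N1 and C7 stand on the same side of the double bond between C6 and C3.

B: What does the calculation find for the saddle point between these two structures?

A: Each number in a solvent rests on single points at the gas-phase geometries, in electronic energy at B3LYP-D3(BJ)/def2-SVP, and is set against the gas phase; the barrier is counted from the minimum at the reactant end of the path; up to 0.5 kcal/mol counts as about the same. The path has a barrier of 4.4 kcal/mol in the gas phase.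

B: The path has the silicon on O2 at one end and on N1 at the other.

A: In acetonitrile the conductor-like model lowers the barrier by 1.5 kcal/mol and SMD lowers it by 1.6 kcal/mol. In toluene the conductor-like model lowers the barrier by 0.8 kcal/mol and SMD lowers it by 0.8 kcal/mol. Of the two solvents in the conductor-like model, acetonitrile gives the lower barrier, by 0.7 kcal/mol. Charges are IAO charges.

B: The labelled atoms as drawn are the nitrogen N1, the oxygen O2, the three chain carbons C3, C6 and C7, and the silicon Si8; at them N1-Si8 forms, O2-Si8 breaks, C6-C3 and C7-O2 each rise to a double bond, and N1-C6 and C3-C7 each drop to a single bond.

A: The labelled atoms bear about as much charge, whatever its sign, at the transition state as at the reactant end of the path. Of every 100 steps computed alike whose labelled atoms bear about as much charge, signs aside, at the transition state, acetonitrile in the conductor-like model lowers the barrier in 48, leaves it about the same in 35 and raises it in 17: this step is one of the 48 with the lower barrier; in SMD acetonitrile lowers this step's barrier.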